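`C[C:1](C)=[O+:9][O-:8].FC(F)(F)c1cccc(C[OH:6])c1`

Three bonds, C1-O6, O8-H6 and O6-H6, are at stake in `C[C:1](C)=[O+:9][O-:8].FC(F)(F)c1cccc(C[OH:6])c1>>C[C:1](C)([O:9][OH:8])[O:6]Cc1cccc(C(F)(F)F)c1`. As drawn, from left to right, this step is an addition of the O-H bond of a single water or alcohol molecule across a carbonyl oxide, computed in the gas phase.

The left side holds two molecules. The carbonyl oxide `C[C:1](C)=[O+:9][O-:8]` is built on a chain of three atoms, C1, O9 and O8, in which C1 carries two methyl groups and is drawn with a double bond to O9. O9 bears a formal positive charge and the terminal O8 a formal negative charge, which leaves the molecule neutral overall. The alcohol `[OH:6]Cc1cccc(C(F)(F)F)c1` is a benzyl alcohol: a methylene carbon on a benzene ring carries the hydroxyl oxygen O6, and O6 carries H6. A trifluoromethyl group stands on the ring, meta to that methylene carbon.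

The right side holds one molecule, `C[C:1](C)([O:9][OH:8])[O:6]Cc1cccc(C(F)(F)F)c1`, built from every atom of the two on the left. C1-O6 forms, joining the hydroxyl oxygen to the carbon that carried the double bond. O6-H6 breaks, and H6 passes from O6 to O8, where O8-H6 forms. Each new bond ends on an atom of the carbonyl oxide, whereas both atoms of the lost bond come from the alcohol. C1-O9 drops to a single bond. In the product, C1 has four single bonds: to the two methyl carbons, to O6 and to O9. O6 links C1 to the methylene carbon as an ether oxygen. O9 is bonded to C1 and O8, and O8 ends the chain as the hydroperoxide oxygen bearing the former H6. Neither O9 nor O8 carries a formal charge on the right.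

A reaction energy is the difference between the separate, relaxed molecules of the two sides; both levels are run on one set of geometries, from B3LYP-D3(BJ)/def2-SVP; the comparison is of electronic energies in the gas phase. From B3LYP-D3(BJ)/def2-SVP to B3LYP-D3(BJ)/def2-TZVP this step's reaction energy goes from -43.9 kcal/mol to -36.4 kcal/mol; the shift is +7.5 kcal/mol. Among the 95 steps counted for this class, the median shift is +8.8 kcal/mol and eight of ten fall between +6.6 kcal/mol and +10.3 kcal/mol; this step, one of those counted, lies inside that span. With a further step of this class in hand, the estimate of the reaction energy at B3LYP-D3(BJ)/def2-TZVP is the value at B3LYP-D3(BJ)/def2-SVP plus 8.8 kcal/mol, allowing 2.2 kcal/mol, that span's farthest reach from its median; what the margin covers is the shift's spread among the counted steps, not the error of either level. For this step the rule yields -43.9 kcal/mol plus 8.8 kcal/mol, that is -35.1 kcal/mol, against -36.4 kcal/mol at B3LYP-D3(BJ)/def2-TZVP; the two values lie 1.3 kcal/mol apart, inside the margin.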